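Begin with the drawing. The first reaction is `CC(C)/[CH:4]=[S+:2]/[O-:5].FC(F)(F)C[C:6]#[CH:7]>>CC(C)[C@H:4]1[S:2][O:5][CH:7]=[C:6]1CC(F)(F)F`, and the second is the same reaction with `[CH:7]#[C:6]Cc1ncco1` as the alkyne. In the shared partner, `CC(C)/[CH:4]=[S+:2]/[O-:5]`, C4 bears an isopropyl group and one hydrogen and is double-bonded to S2. S2 carries the formal positive charge, and O5 on S2 carries the formal negative charge. In the alkyne, C7 is the terminal carbon and bears only hydrogen, while C6 bears a methylene group.

On that methylene stands the one thing that differs. The trifluoromethyl group is a carbon with three fluorines. The oxazol-2-yl group is a five-membered ring, bound through the carbon between its oxygen and its nitrogen. Neither group sits on a reacting atom or next to one: the methylene separates each group from C6.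

Now the bonds as drawn. Two bonds form, C4-C6 and O5-C7, and a five-membered ring closes through C4, S2, O5, C7 and C6. C4-S2 drops to a single bond, and C6-C7 ends as a double bond.

That leaves three open questions. Does a change at this distance from the reacting atoms reach the barrier at all? Does it shift the balance between the two new bonds? Does it reach the energy at the end of the step?

The barrier comes first. The setting, unless another is named: electronic energy, ωB97M-V/def2-TZVP//B3LYP-D3(BJ)/def2-SVP, the gas phase, with a barrier measured from the separated molecules. For this pair, going from the trifluoromethyl member to the oxazol-2-yl member lowers the barrier in electronic energy above the separated molecules at ωB97M-V/def2-TZVP//B3LYP-D3(BJ)/def2-SVP in the gas phase by 1.2 kcal/mol, from 22.2 kcal/mol to 21.0 kcal/mol.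

Next come the two saddle points, one bond at a time. By bond order is meant the Wiberg bond order in the IAO basis, by charge the IAO charge, at B3LYP-D3(BJ)/def2-SVP. The changed group hangs from the methylene on C6. The bond to ask about is therefore C4-C6, and then O5-C7 at the terminal carbon. How do these two stand against each other in the trifluoromethyl member? C4-C6 and O5-C7 are about equally far along at the transition state of the trifluoromethyl member. And with the oxazol-2-yl group in its place? C4-C6 and O5-C7 are about equally far along at the transition state of the oxazol-2-yl member.

How far along the path does the saddle point lie? The transition state is early in both members. What do the distances and charges at the reacting atoms show when the two members are set side by side? The two members are about the same in the C4-C6 distance, the O5-C7 distance, the charge on C4, the charge on O5, the charge on C6 and the charge on C7, all at the transition state.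

Where does the step end, once the ring has closed? The reaction energy in electronic energy between the separate, relaxed molecules of the two sides at ωB97M-V/def2-TZVP//B3LYP-D3(BJ)/def2-SVP in the gas phase for the trifluoromethyl member, -54.2 kcal/mol, and that for the oxazol-2-yl member, -54.7 kcal/mol, are about the same.

One question remains: how does the pair of barriers look with the method that supplied the geometries? The barrier in electronic energy above the separated molecules at B3LYP-D3(BJ)/def2-SVP in the gas phase for the trifluoromethyl member, 11.6 kcal/mol, is higher than that for the oxazol-2-yl member, 9.7 kcal/mol.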